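`FC(F)(F)c1cccc(-c2cccc[c:3]2[N+:9]#[C-:1])c1`

Two bonds are our business today, C3-C1 and C3-N9, and you can find both in the reaction as drawn: `FC(F)(F)c1cccc(-c2cccc[c:3]2[N+:9]#[C-:1])c1>>FC(F)(F)c1cccc(-c2cccc[c:3]2[C:1]#[N:9])c1`. C3-C1 forms and C3-N9 breaks. As drawn, from left to right, this step is a rearrangement of an isocyanide to a nitrile.

Read the structures with me. The molecule has two six-membered rings joined by a single bond. One ring carries the trifluoromethyl group. The other ring carries the isocyanide group on the ring atom next to that link, and that ring atom is C3.

What is C3 bonded to on the left? It is bonded to N9. That nitrogen bears a formal plus charge, and C1, at the outer end of the group, bears a formal minus charge. And on the right? Now C3 is bonded to C1, C1 is triply bonded to N9, and neither atom bears a formal charge. N9 and C1 stay joined to each other in both drawings, and C3 swaps one of them for the other.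

How many molecules take part? Just one: every atom on the left appears again on the right, and no partner enters. How many bonds change in the drawing? Two, one forming and one breaking, and both of them at C3.

You should carry a few questions along the path. Where does the transition state lie? How high is it? Do the two bonds change together or one after the other? Does the path stop anywhere on the way?

You need two conventions for the walk. What follows is electronic energy at B3LYP-D3(BJ)/def2-SVP in the gas phase wherever nothing else is named, with each barrier counted from the minimum at the reactant end of the path. By bond order is meant the Wiberg bond order in the IAO basis, by charge the IAO charge.

Now start walking. Where do C1 and N9 stand around C3 partway along? At 51% of the stretch of the path in which the bonds change the electronic energy at B3LYP-D3(BJ)/def2-SVP in the gas phase is 40.4 kcal/mol above the minimum at the reactant end of the path, with C3-C1 at 1.73 Å (bond order 0.52), C3-N9 at 1.64 Å (0.63).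

And the timing of the two bonds? Take each one by itself: C3-C1 is half changed at 53% of the stretch of the path in which the bonds change, and C3-N9 is half changed at 57% of that stretch.

Next, the saddle point. Where on the path do you find it? The transition state lies at 63% of that stretch. Judged by how far the bond changes have come, the transition state is late.

How high is it? The calculation gives a barrier of 42.2 kcal/mol in electronic energy above the minimum at the reactant end of the path at B3LYP-D3(BJ)/def2-SVP in the gas phase. Beside it stands a barrier of 37.2 kcal/mol in electronic energy above the minimum at the reactant end of the path at ωB97M-V/def2-TZVP//B3LYP-D3(BJ)/def2-SVP in the gas phase.

Is there a stop anywhere along the way? The path runs in one stage.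

Now go on beyond the saddle point and look at C3 once more. What are its two distances here? At 97% of the stretch of the path in which the bonds change the electronic energy at B3LYP-D3(BJ)/def2-SVP in the gas phase is 21.9 kcal/mol above the minimum at the reactant end of the path, with C3-C1 at 1.49 Å (bond order 0.99), C3-N9 at 2.21 Å (0.05). Careful here: the point at 97% of that stretch is not the path's end: its energy stands 41.3 kcal/mol above the minimum at the product end of the path. The step as a whole has a reaction energy of -19.4 kcal/mol in electronic energy between the minima at the two ends of the path at B3LYP-D3(BJ)/def2-SVP in the gas phase.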